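`[NH:4]([c:7]1[cH:1]cc(Cl)cc1F)[C:6]([C:2]1=[CH:5]CN(c2c(Cl)cccn2)CC1)=[O:3]`

A: Both sides of the step carry the same groups: a benzene ring with fluorine and chlorine on N4, a carbonyl C6-O3, and a six-membered ring holding the alkene C2-C5, with a chloropyridine on its ring nitrogen. Here is the molecule: `[NH:4]([c:7]1[cH:1]cc(Cl)cc1F)[C:6]([C:2]1=[CH:5]CN(c2c(Cl)cccn2)CC1)=[O:3]`.

B: The bond to watch runs between the carbonyl carbon and the amide nitrogen, C6-N4. No bond forms or breaks: this is a turn around the carbon-nitrogen bond in an N-aryl amide.

A: Besides C6, N4 holds H4 and the benzene ring through C7, and C6 holds C2 of the six-membered ring. In the form it leaves H4 stands on the side of O3, and in the form it reaches C7 does.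

B: A neural network potential named OrbMol v2 supplied structures and energies. Tell me the forecast first.

A: The forecaster began from the start form, where the aryl ring sat away from the carbonyl oxygen and faced the alkene carbon C2, and judged it the less favoured kind of anilide, with the ring forced to twist out of plane and lose conjugation. In the end form the forecaster pictured the ring lying almost flat, with the hydrogen on C1 in weak contact with O3 and the ortho fluorine beside H4 in a mild attractive contact. Those two contacts led the forecaster to place the end clearly below the start, by a little more than in a plain anilide. The barrier, the forecaster reasoned, came from breaking the donation of the nitrogen lone pair into the carbonyl. That donation seemed already weakened, because the lone pair also leaked into the electron-poor aryl ring and the alkene on C6 slightly reduced the carbonyl's demand, which put the saddle below that of an alkyl amide. At the saddle the forecaster saw the lone pair perpendicular to the carbonyl system and the nitrogen partly pyramidal. C6-N4 was therefore thought to lose its partial double-bond character and stretch.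

B: Counting starts at the starting form, in gas-phase electronic energy, if nothing else is said. The path takes a climb of 13.3 kcal/mol in electronic energy to the saddle point. A single starting conformer underlies the barrier. The guess for the barrier in electronic energy, 12.0 kcal/mol, proved 1.3 kcal/mol too low. Thermal terms give 12.5 kcal/mol as the free energy of activation at 298 K (Grimme's treatment of low modes).

A: How do the two minima compare?

B: The second minimum sits 2.9 kcal/mol below the first in electronic energy. In free energy at 298 K the end lies at -3.0 kcal/mol against the start. For the end minus the start in electronic energy the guess stood at -4.5 kcal/mol, 1.6 kcal/mol too low. The second minimum then faces a barrier of 16.2 kcal/mol in electronic energy for the way back.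

A: What does the axis itself do?

B: In the form it leaves C6-N4 is 1.38 Å, at the saddle point 1.45 Å, in the form it reaches 1.37 Å. On the axis at the transition state the forecaster said 1.44 Å, which is 0.01 Å too short. The sum of the three bond angles at N4 goes from 360° in the form it leaves to about 340° in the transition structure and to 360° in the form it reaches.

A: Do the bonds on either side of C6-N4 stay still?

B: The group joined through N4-C7 turns as well. The twist about N4-C7 (zero when flat) reads about 35° in the transition structure, against about 45° in the form it leaves and about 0° in the form it reaches. C6-C2 turns as well on the way. The departure from flat about C6-C2 passes from about 60° in the form it leaves to about 0° in the transition state and to about 10° in the form it reaches.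

A: At the top, where do H4 and C7 stand?

B: At the saddle point both groups on N4 lean toward O3, one on each face of the carbonyl plane. The dihedral angle O3-C6-N4-H4 runs from about 10° through 70° in the transition structure to about 180°. The torsion angle O3-C6-N4-C7 moves from about -165° through -60° in the transition state to about 0°.

A: What was the calculation trained on?

B: The potential was built to copy ωB97M-V with def2-TZVPD.

A: Which routes over the top does this cover?

B: Just one of the two paths over the top was followed.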